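`C=[C:8]=[CH2:7].NC(=O)[CH:5]=[CH2:2]`

Look at the ring of six reacting atoms at the saddle point of this step: C7, C8, H5, C5, C2 and H2. Here is the reaction as drawn: `C=[C:8]=[CH2:7].NC(=O)[CH:5]=[CH2:2]>>NC(=O)[C:5]#[CH:2].C=[CH:8][CH3:7]`. What can you read off these structures? Follow the two hydrogens. H5 sits on C5 and H2 sits on C2 on the left; on the right the former H5 stands on C8 and the former H2 on C7. H5-C5 and H2-C2 break, while C8-H5 and C7-H2 form. C7-C8 drops to a single bond, and C5-C2 ends up drawn as a triple bond. The amide group stays on C5 throughout.

Where do the structures come from? The saddle point and the minima on both sides were optimised at B3LYP-D3(BJ)/def2-SVP in the gas phase, and every other level is a single point on those geometries. That leaves you two questions. How high is the barrier of this step? And how far does that number differ from level to level?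

Let me fix the convention for you: barriers are counted from the separated molecules; unless something else is named they are given in electronic energy, in the gas phase, at B3LYP-D3(BJ)/def2-SVP. Your starting number is a barrier of 52.0 kcal/mol in electronic energy above the separated molecules at B3LYP-D3(BJ)/def2-SVP in the gas phase. The first single point gives a barrier of 56.7 kcal/mol in electronic energy above the separated molecules at B3LYP/def2-SVP//B3LYP-D3(BJ)/def2-SVP in the gas phase. Next in line comes a barrier of 60.5 kcal/mol in electronic energy above the separated molecules at M06-2X/def2-TZVP//B3LYP-D3(BJ)/def2-SVP in the gas phase. The last single point yields a barrier of 60.8 kcal/mol in electronic energy above the separated molecules at ωB97M-V/def2-TZVP//B3LYP-D3(BJ)/def2-SVP in the gas phase.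

What about the two sides of the reaction? Write down an 8.3 kcal/mol reaction energy in electronic energy between the separate, relaxed molecules of the two sides at B3LYP-D3(BJ)/def2-SVP in the gas phase. Beside it goes an 8.0 kcal/mol reaction energy in electronic energy between the separate, relaxed molecules of the two sides at B3LYP/def2-SVP//B3LYP-D3(BJ)/def2-SVP in the gas phase. The third entry is a 6.6 kcal/mol reaction energy in electronic energy between the separate, relaxed molecules of the two sides at M06-2X/def2-TZVP//B3LYP-D3(BJ)/def2-SVP in the gas phase. Your list closes with a 6.8 kcal/mol reaction energy in electronic energy between the separate, relaxed molecules of the two sides at ωB97M-V/def2-TZVP//B3LYP-D3(BJ)/def2-SVP in the gas phase.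

Now go back to the barrier and take the single points in the same order, each beside the level of the optimisation. Here is the opening one: set against B3LYP-D3(BJ)/def2-SVP, B3LYP/def2-SVP//B3LYP-D3(BJ)/def2-SVP raises the barrier, counted from the separated molecules, by 4.7 kcal/mol, both in electronic energy in the gas phase. Then take the second: set against B3LYP-D3(BJ)/def2-SVP, M06-2X/def2-TZVP//B3LYP-D3(BJ)/def2-SVP raises the barrier, counted from the separated molecules, by 8.5 kcal/mol, both in electronic energy in the gas phase. And the third? Set against B3LYP-D3(BJ)/def2-SVP, ωB97M-V/def2-TZVP//B3LYP-D3(BJ)/def2-SVP raises the barrier, counted from the separated molecules, by 8.8 kcal/mol, both in electronic energy in the gas phase.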